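Here is the step that the forecaster saw, and we put it on the board as drawn: `CC(C)CCn1nc(-c2nccs2)[c:5]([O-:3])c(C2=NS(=O)(=O)c3cc(OCC(N)=O)ccc3N2)c1=O.[CH3:7][Cl:6]>>CC(C)CCn1nc(-c2nccs2)[c:5]([O:3][CH3:7])c(C2=NS(=O)(=O)c3cc(OCC(N)=O)ccc3N2)c1=O.[Cl-:6]`. The step drawn here, read from left to right, is a displacement of halide from an alkyl halide by an aryloxide.

At first sight the forecaster pictured O3 attacking the methyl carbon C7 from the back side while chloride left. Let us fix what the drawing itself shows. O3 carries the formal negative charge and is bonded to C5, a member of a six-membered ring with two adjacent nitrogens. One neighbour of C5 bears a thiazole ring, and the other bears the ring with the sulfonyl group. O3-C7 forms and C7-Cl6 breaks.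

The forecaster judged chloride only a moderate leaving group. It also judged the nucleophile a weak one. It reasoned that the charge on O3 would be spread through C5 into the ring carbonyl and the ring. It thought the charge would reach further, into the neighbouring amidine-like carbon, with the sulfonyl group pulling on it. The thiazole ring should add some further acceptor character. The forecaster concluded that so stabilized an anion should face a barrier appreciably above that of a simple phenoxide.

The forecaster reasoned that so weak a nucleophile would mean a late transition state with respect to the leaving group. It expected C7-Cl6 to be well stretched from its normal value. It expected O3-C7 to stay well above its final length.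

Now we turn to the calculation. Unless the sentence names something else, read every energy as electronic energy from OrbMol v2 in the gas phase and every barrier as measured from the complex of the two partners. The level is a learned one: OrbMol v2, a neural network potential that copies ωB97M-V/def2-TZVPD; only one starting conformer was followed.

How high is the climb? The calculation finds a barrier of 26.7 kcal/mol. The blind forecast of 27.0 kcal/mol for the barrier turned out 0.3 kcal/mol too high, which counts as a hit.

Next we look at the saddle point itself. The three atoms O3, C7 and Cl6 form an angle O3-C7-Cl6 of 177° at the transition state. Bond orders are Wiberg bond orders from GFN2-xTB and charges are GFN2-xTB charges, on the potential's geometries. In those terms we have a bond order of 0.48 for O3-C7 at the transition state and a bond order of 0.37 for C7-Cl6. The third bond we watch has a bond order of 1.35 for C5-O3. The substrate has given up charge at the transition state, and the chloromethane has taken up charge at the transition state.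

Last come the distances. The leaving bond gives us C7-Cl6 measuring 1.80 Å at the reactant end of the path and, at the saddle point, C7-Cl6 measuring 2.39 Å at the transition state. The forecast of 2.25 Å for C7-Cl6 turned out 0.14 Å too short, which counts as a hit. For the bond to oxygen we have O3-C7 measuring 1.46 Å at the product end of the path and, at the saddle point, O3-C7 measuring 1.88 Å at the transition state. The forecast of 1.92 Å for O3-C7 turned out 0.04 Å too long, which counts as a hit.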